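Student: When somebody quotes the barrier of this rearrangement, which number do they mean?

Tutor: Begin with the bonds. In `Fc1cc(F)cc([C@H:1]([CH2:7][CH:4]=[CH2:2])[CH:3]=[CH2:5])c1` the bond C7-C1 breaks and the bond C2-C5 forms. The double bond C2-C4 drops to a single bond and C4-C7 rises to a double bond. On the other arm C3-C5 drops to a single bond and C1-C3 rises to a double bond, which gives `Fc1cc(F)cc(/[CH:1]=[CH:3]/[CH2:5][CH2:2][CH:4]=[CH2:7])c1`. The reacting atoms C1, C3, C5, C2, C4 and C7 form a ring of six atoms at the saddle point, and the optimised structure has it as a boat.

That is one saddle point. How high does it stand, and how does the answer depend on the kind of energy that is quoted and on the level of theory? A convention is needed to start with: energies are given in electronic energy at ωB97M-V/def2-TZVP//B3LYP-D3(BJ)/def2-SVP in the gas phase, unless something else is named, and a barrier is counted from the reactant at its lowest located minimum.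

On that footing the calculation finds a 43.8 kcal/mol barrier in electronic energy above the reactant at its lowest located minimum at ωB97M-V/def2-TZVP//B3LYP-D3(BJ)/def2-SVP in the gas phase. Now walk through the kinds of energy. With the vibrational ground state included, the same saddle point shows a 42.5 kcal/mol barrier in electronic energy with zero-point energy above the reactant at its lowest located minimum at ωB97M-V/def2-TZVP//B3LYP-D3(BJ)/def2-SVP in the gas phase. The enthalpy of activation is the difference in heat content between the saddle point and the reactant, with zero-point and thermal terms included on both sides. For this step it comes out as a 42.0 kcal/mol barrier in enthalpy above the reactant at its lowest located minimum at ωB97M-V/def2-TZVP//B3LYP-D3(BJ)/def2-SVP in the gas phase. The next kind is the free energy, where the step has a 43.8 kcal/mol barrier in free energy (harmonic, 1 atm) above the reactant at its lowest located minimum at ωB97M-V/def2-TZVP//B3LYP-D3(BJ)/def2-SVP in the gas phase. As for the standard state, the result is a 43.8 kcal/mol barrier in free energy (harmonic, 1 M) above the reactant at its lowest located minimum at ωB97M-V/def2-TZVP//B3LYP-D3(BJ)/def2-SVP in the gas phase.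

Then the level of theory, with the geometries kept as they are: the barrier in electronic energy above the reactant at its lowest located minimum in the gas phase, always with the saddle point and the minima on both sides as optimised at B3LYP-D3(BJ)/def2-SVP, comes to 34.2 kcal/mol at B3LYP-D3(BJ)/def2-SVP, 34.2 kcal/mol at B3LYP-D3(BJ)/6-31G(d), 37.9 kcal/mol at PBE0-D3(BJ)/def2-SVP and 43.8 kcal/mol at ωB97M-V/def2-TZVP. Against the level of the geometry itself, in electronic energy in the gas phase, the change from B3LYP-D3(BJ)/def2-SVP to B3LYP-D3(BJ)/6-31G(d)//B3LYP-D3(BJ)/def2-SVP moves the barrier, counted from the reactant at its lowest located minimum, by 0.1 kcal/mol, which counts as about the same. For the other functional, in electronic energy in the gas phase, the change from B3LYP-D3(BJ)/def2-SVP to PBE0-D3(BJ)/def2-SVP//B3LYP-D3(BJ)/def2-SVP raises the barrier, counted from the reactant at its lowest located minimum, by 3.6 kcal/mol.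

One variant is still open, the treatment of the low modes in the free energy, and with it the computed value is a 43.3 kcal/mol barrier in free energy (low modes after Grimme, 1 atm) above the reactant at its lowest located minimum at ωB97M-V/def2-TZVP//B3LYP-D3(BJ)/def2-SVP in the gas phase.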